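On the alkene of `O=C1N(C[C:7](=[CH2:8])S(C)(=O)=O)[C@@H]2[C@H](O1)CC[C@H](C2)C(C)(C)C.C[CH:4]C>>S(=O)(=O)(C)[C:7]([CH2:8][CH:4](C)C)CN1C(O[C@H]2[C@@H]1C[C@@H](CC2)C(C)(C)C)=O`, C7 carries a methylsulfonyl group and a methylene group bound to the ring nitrogen, whereas C8 is an unsubstituted methylene end. C4, the radical carbon of the isopropyl radical, bears two methyl groups and one hydrogen. Between the drawn structures the C8-C4 bond forms and C8-C7 falls to a single bond, and C7 carries the unpaired electron in the product. The drawing shows an attack of a carbon radical at the unsubstituted end of an alkene that bears a sulfonyl group.

The forecaster reasoned that two methyl groups should make the isopropyl radical nucleophilic and that the sulfonyl group should make the alkene electron-poor. The forecaster expected this polar match to lower the barrier through partial charge transfer from radical to alkene. The forecaster judged the step clearly exothermic, so the transition state should be early, with a long C8-C4 distance. The forecaster reasoned that the secondary radical and the polar activation would stretch that distance a little further. The forecaster argued that ordering the weakly bound partners at the transition state would add to the free energy barrier. The forecaster thought that the distant tert-butyl ring system would matter little.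

The alkene of the reactant has C8-C7 at 1.32 Å at the reactant end. The saddle point shows a C8-C4 length of 2.27 Å in the transition state and C8-C7 measuring 1.35 Å in the transition structure. The forecast of 2.30 Å for C8-C4 came out 0.03 Å too long. The product has C8-C4 at 1.54 Å at the end of the path and C8-C7 measuring 1.49 Å at the product end.

For the energies, the zero is the two partners' complex, in gas-phase free energy (Grimme's treatment of low modes, 298 K, 1 atm). OrbMol v2 (a neural network potential) gave energies and coordinates. The addition to C8 faces a barrier that comes to 7.0 kcal/mol. The blind guess of 7.0 kcal/mol for the barrier came out right to the printed digit. For the step as a whole, the calculation shows a reaction energy of -20.5 kcal/mol between the path's two minima. Just one starting conformer and arrangement of the partners was followed. The potential imitates ωB97M-V with def2-TZVPD.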